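`CCC[NH2+:8][BH3-:1].C[C@@H](Br)[CH:3]=[O:2]`

Start with the bonds: H8-O2 forms, H1-C3 forms, H8-N8 breaks and B1-H1 breaks, and you read all four off the reaction as drawn: `CCC[NH2+:8][BH3-:1].C[C@@H](Br)[CH:3]=[O:2]>>CCC[NH:8][BH2:1].C[C@@H](Br)[CH2:3][OH:2]`.

The step drawn here, read from left to right, is a transfer of two hydrogens from an amine borane to a carbonyl group.

What do you have on the left? One molecule, `[BH3-:1][NH2+:8]CCC`, has a propyl chain on N8. N8 also bears H8, a second hydrogen and B1, while B1 bears H1 and two further hydrogens. The drawing puts a formal plus charge on N8 and a formal minus charge on B1. Its partner, `C[C@@H](Br)[CH:3]=[O:2]`, is an aldehyde: C3 carries one hydrogen, a double bond to O2 and a carbon that bears bromine and a methyl group.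

And on the right? In `[BH2:1][NH:8]CCC`, drawn without formal charges, N8 bears the propyl chain, one hydrogen and B1, and B1 bears two hydrogens. The other product, `C[C@@H](Br)[CH2:3][OH:2]`, is an alcohol, and C3-O2 drops to a single bond.

Where does each hydrogen go? H1 passes from B1 to C3, and H8 passes from N8 to O2.

One set of geometries, optimised at B3LYP-D3(BJ)/def2-SVP, serves both levels; reaction energies are differences between the separate, relaxed molecules of the two sides; electronic energies in the gas phase are used throughout. This step's reaction energy reads -27.1 kcal/mol at M06-2X/def2-TZVP and -24.7 kcal/mol at ωB97M-V/def2-TZVP: the reaction energy shifts by +2.4 kcal/mol. In this class, with 296 steps counted, the median shift is +2.3 kcal/mol, with eight of ten between +2.0 kcal/mol and +2.7 kcal/mol; this step is among those counted and lies inside that span. With a further step of this class in hand, the estimate of the reaction energy at ωB97M-V/def2-TZVP is the value at M06-2X/def2-TZVP plus 2.3 kcal/mol, give or take 0.4 kcal/mol, that span's farthest reach from its median; what the margin covers is the shift's spread among the counted steps, not the error of either level. This step by the rule: -27.1 kcal/mol plus 2.3 kcal/mol comes to -24.8 kcal/mol; the value computed at ωB97M-V/def2-TZVP is -24.7 kcal/mol, a gap of 0.1 kcal/mol, inside the margin.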